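What does it cost to join the two methylene ends of this chain into a ring? Start from the drawing: `CC(=O)N(C)[C:4](/[CH:2]=[CH:7]\[CH:3]=[CH2:8])=[CH:11]/[CH:5]=[CH2:6]>>CC(=O)N(C)[C:4]1=[CH:2]/[CH:7]=[CH:3]\[CH2:8][CH2:6]/[CH:5]=[CH:11]\1`. Reading along the chain gives C8=C3, then C7=C2, then C4=C11, then C5=C6, with single bonds between these pairs: eight carbons, four double bonds in a row. The nitrogen on C4 carries a methyl group and an acetyl group, and C4 sits inside the chain, away from both ends. The one new bond drawn is C8-C6, between the two methylene carbons. The product ring has eight members. In the drawing, C8-C3, C7-C2, C4-C11 and C5-C6 each drop to a single bond. C3-C7, C2-C4 and C11-C5 each rise to a double bond.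

The step drawn here, read from left to right, is an 8 pi electrocyclic ring closure of an octatetraene. The barrier is counted from the lowest conformer of the tetraene; the reactant end of the computed path is a coiled form of the chain that lies above that conformer, so the small height over that end is not the barrier of the reaction.

Open questions for the saddle point: how close are the two ends, how much of the new bond exists there, and what has happened along the chain? Does either end carry a distinct charge? A note on terms comes first: by bond order is meant the Wiberg bond order in the IAO basis, by charge the IAO charge, at B3LYP-D3(BJ)/def2-SVP.

Start with the distance. The optimised saddle point has C8-C6 measuring 2.35 Å at the transition state. The product has C8-C6 measuring 1.53 Å at the product end of the path. For the new bond itself, the calculation finds a bond order of 0.29 for C8-C6 at the transition state. C8-C6 stands at 27% of its change in bond order.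

Now the chain. Of the drawn double bonds, the first pair to check shows a bond order of 1.56 for C8-C3 and a bond order of 1.51 for C7-C2. The remaining pair shows a bond order of 1.46 for C4-C11 and a bond order of 1.55 for C5-C6. The drawn single bonds of the chain come out with a bond order of 1.33 for C3-C7, a bond order of 1.30 for C2-C4 and a bond order of 1.34 for C11-C5.

What charge does each end carry along the way? The path starts with C8 with a charge of -0.25 e at the reactant end of the path and C6 with a charge of -0.26 e. The saddle point has C8 with a charge of -0.24 e at the transition state and C6 with a charge of -0.25 e.

Where on the path does this structure stand? The transition state is early.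

Back to the opening question, which needs energies. Convention for everything below: what follows is electronic energy at B3LYP-D3(BJ)/def2-TZVP on geometries from B3LYP-D3(BJ)/def2-SVP in the gas phase, with each barrier counted from the reactant at its lowest located minimum, wherever nothing else is named. The calculation gives a barrier of 12.0 kcal/mol above the reactant at its lowest located minimum, in electronic energy at B3LYP-D3(BJ)/def2-TZVP//B3LYP-D3(BJ)/def2-SVP in the gas phase. And where does the step end? The computed answer is a -10.4 kcal/mol reaction energy between the reactant and the product, each at its lowest located minimum, in electronic energy at B3LYP-D3(BJ)/def2-TZVP//B3LYP-D3(BJ)/def2-SVP in the gas phase.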